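Let us begin with what is on the board. In `[CH2:5]=[CH:10]C` a methyl group sits on C10 of the double bond, and C5 is a methylene end. In `CC(C)[C:6](=[O:2])[O:4][OH:9]` an isopropyl group sits on C6, and C6 also carries O2 and O4, with O4 joined to O9 and O9 joined to H9. Written with labels, the step is `C[CH:10]=[CH2:5].CC(C)[C:6](=[O:2])[O:4][OH:9]>>C[C@H:10]1[CH2:5][O:9]1.CC(C)[C:6]([OH:2])=[O:4]`. The step drawn here, read from left to right, is an epoxidation of an alkene by a peracid (the Prilezhaev reaction).

Reading across the arrow, we see that C5-O9 and C10-O9 form, O9-O4 and O9-H9 break, and H9-O2 forms. We also see that C5-C10 drops to a single bond, C6-O2 drops to a single bond and O4-C6 rises to a double bond.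

What would one make of this with no numbers at hand? The forecaster reasoned that the methyl group on C10 should make the alkene more electron rich and lower the barrier. It thought the isopropyl group on C6 would not help much. The forecaster assumed a contact between H9 and O2 from the start. It reasoned that O9-H9 would let go only once the new ring had formed. So H9-O2 was expected to change before O9-H9. The forecaster expected a transition state with partial carbon-oxygen bonding and the proton still on O9, and it judged that this would be an early one. It pictured the proton shift coming only after the oxygen transfer, and it concluded that the path would run in two stages.

Now we leave the drawing and walk the path from the reactant end. Energies are given in electronic energy at B3LYP-D3(BJ)/def2-SVP in the gas phase and a barrier is counted from the complex of the two partners, unless something else is named. Charges are IAO charges and bond orders are Wiberg bond orders in the IAO basis.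

Let us watch the atoms around O9: the point at 26% of the stretch of the path in which the bonds change has an electronic energy at B3LYP-D3(BJ)/def2-SVP in the gas phase of 16.9 kcal/mol above the complex of the two partners, with 2.22 Å for C5-O9 (bond order 0.18), 2.22 Å for C10-O9 (0.16), 1.65 Å for H9-O2 (0.13), 1.00 Å for O9-H9 (0.73), 1.70 Å for O9-O4 (0.70).

Where does the transition state lie? The transition state is reached at 42% of the stretch of the path in which the bonds change. The blind forecast that the transition state would be early holds: the several forming and breaking bonds have made 29% of their change in bond order at the transition state, on average: by that measure (under 40% early, over 60% late) it is early; where it lies on the way, in per cent of the stretch, is another measure.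

The calculation puts the climb to this saddle point at a 28.3 kcal/mol barrier above the complex of the two partners, in electronic energy at ωB97M-V/def2-TZVP//B3LYP-D3(BJ)/def2-SVP in the gas phase. Right beside it stands a 19.3 kcal/mol barrier above the complex of the two partners, in electronic energy at B3LYP-D3(BJ)/def2-SVP in the gas phase. For the height of the saddle point, the blind forecast of 14.0 kcal/mol for the barrier in electronic energy above the complex of the two partners at B3LYP-D3(BJ)/def2-SVP in the gas phase came out 5.3 kcal/mol too low.

Do the bonds at O9 change together or one after the other? Along the path C5-O9 and C10-O9 change together, and along the path O9-O4 changes before O9-H9. On the carbon side, C5-O9 reaches half of its change at 54% of the stretch of the path in which the bonds change, and C10-O9 reaches half of its change at 58% of that stretch.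

Now to H9. H9-O2 reaches half of its change at 81% of that stretch, and O9-H9 reaches half of its change at 81% of that stretch. The blind forecast that H9-O2 would change before O9-H9 along the path does not hold: along the path H9-O2 and O9-H9 change together.

Next we watch O9-H9 and O9-O4: the point at 75% of the stretch of the path in which the bonds change has an electronic energy at B3LYP-D3(BJ)/def2-SVP in the gas phase of 6.6 kcal/mol above the complex of the two partners, with 1.74 Å for C5-O9 (bond order 0.71), 1.78 Å for C10-O9 (0.64), 1.43 Å for H9-O2 (0.32), 1.13 Å for O9-H9 (0.54), 2.14 Å for O9-O4 (0.14).

At 75% of that stretch the path is not yet at its end: the energy there lies 60.4 kcal/mol above the minimum at the product end of the path. The step as a whole has a reaction energy of -53.8 kcal/mol between the minima at the two ends of the path, in electronic energy at B3LYP-D3(BJ)/def2-SVP in the gas phase.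

And the shape of the path as a whole? The blind forecast that the path would run in two stages does not hold: the path runs in one stage.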